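`FC(F)[C:10]1=[C:8](Cl)[C:4](=[O:2])[C:7](=[O:5])[O:9]1`

On the drawn ring a difluoromethyl group sits on C10 and a chlorine atom sits on C8, while the neighbouring atoms C4 and C7 each carry a carbonyl oxygen, O2 on C4 and O5 on C7: `FC(F)[C:10]1=[C:8](Cl)[C:4](=[O:2])[C:7](=[O:5])[O:9]1>>[O+:5]#[C-:7].FC(F)[C:10](=[O:9])[C:8](Cl)=[C:4]=[O:2]`.

The step drawn here, read from left to right, is a loss of carbon monoxide from a furan-2,3-dione to an alpha-oxoketene.

The reactant is a ring of five atoms, running O9, C10, C8, C4, C7 and closed by the bond between C7 and O9. The ring holds one carbon-carbon double bond, between C10 and C8. C10 therefore bears the ring oxygen, the difluoromethyl group and that double bond, and C8 bears the chlorine and stands between C10 and C4. C7 has no substituent of its own: it is bonded to O9, O5 and C4, and with O9 it makes up a cyclic ester. C4 is a ketone carbon, so the two carbonyl groups are directly bonded to each other.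

Two bonds break, and both are at C7: O9-C7 breaks and C7-C4 breaks. The ring opens and C7 leaves with O5 as carbon monoxide, in which C7-O5 rises to a triple bond. No bond forms between atoms that were apart. In the open chain, O9-C10 rises to a double bond, which gives C10 a ketone carbonyl beside its difluoromethyl group. C8-C10 drops to a single bond and C4-C8 rises to a double bond. C8 keeps its chlorine and now belongs to a ketene unit, in which C4 is bonded to just two atoms, C8 and O2.

Electronic energies in the gas phase, barriers from the reactant at its lowest located minimum; both levels on geometries from B3LYP-D3(BJ)/def2-SVP. Between B3LYP-D3(BJ)/def2-SVP and ωB97M-V/def2-TZVP this step's barrier moves by +0.1 kcal/mol: from 28.6 kcal/mol to 28.7 kcal/mol. Of its class 219 steps are computed alike: for them that move has a median of -0.5 kcal/mol, and eight of ten lie between -2.4 kcal/mol and +0.3 kcal/mol: this step lies inside that span. The class's median move, -0.5 kcal/mol, is small: what counts on a next step of this class computed alike is the allowance: the barrier at B3LYP-D3(BJ)/def2-SVP with the median added came within 1.9 kcal/mol of the barrier at ωB97M-V/def2-TZVP in eight of ten or more of these steps. For this step the sum is 28.1 kcal/mol and the barrier at ωB97M-V/def2-TZVP 28.7 kcal/mol: 0.6 kcal/mol apart, within the allowance.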